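What bonds change in the step `COC[N+:8](=[CH2:6])[B-:2](F)(F)[CH2:4]/[CH:7]=[CH:9]/C>>COC[N:8]([CH2:6][C@H:9](C)[CH:7]=[CH2:4])[B:2](F)F`, and how large is its barrier?

In the reactant `[CH2:6]=[N+:8](COC)[B-:2](F)(F)[CH2:4]/[CH:7]=[CH:9]/C`, B2 carries a formal negative charge, two fluorine atoms and the methylene carbon C4, and it is bonded to N8, which carries a formal positive charge and a methoxymethyl group. N8 is doubly bonded to C6, a methylene end. From C4 a chain runs through C7 to C9, with the double bond C9-C7 drawn trans and a methyl group on C9. The step drawn here, read from left to right, is a transfer of the allyl group from boron to the imine carbon within the adduct of an allylborane with an imine, over a ring of six, giving an aminoborane. The new bond C9-C6 forms, and C4-B2 breaks. C9-C7 drops to a single bond, C7-C4 rises to a double bond, and N8-C6 drops to a single bond. C4 and C7 end as the vinyl group on C9, which also holds the methyl group, a hydrogen and C6, and is a stereocentre with one configuration as drawn. In the product `[CH2:4]=[CH:7][C@@H:9](C)[CH2:6][N:8](COC)[B:2](F)F`, neither N8 nor B2 bears a formal charge, and B2 has three neighbours, N8 and the two fluorine atoms.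

A solvent model enters by single points alone, on the geometries optimised in the gas phase; one level serves throughout, B3LYP-D3(BJ)/def2-SVP, and the energies are electronic; barriers are heights above the reactant at its lowest located minimum. The path computed for this step runs through the boat saddle point. For this step a barrier of 9.6 kcal/mol in the gas phase stands beside one of 12.4 kcal/mol in a conductor-like polarizable continuum model of acetonitrile; the shift with the change of medium is +2.8 kcal/mol. Looking at all 81 counted steps of this class, the shift of the barrier has +2.1 kcal/mol as its median and +0.9 kcal/mol to +3.2 kcal/mol as the span of eight in ten; this step belongs to those counted and lies within that span. Should a further step of the class come up, add 2.1 kcal/mol to its barrier in the gas phase to estimate the one in the conductor-like model of acetonitrile; that estimate has a margin of 1.2 kcal/mol, the farthest that the span runs from its median; that margin is on the change of medium alone; at 1.2 kcal/mol the margin is over half of the median's 2.1 kcal/mol: the rule says which way the barrier shifts rather than how far. On the present step 9.6 kcal/mol plus 2.1 kcal/mol comes out at 11.7 kcal/mol; computed in the conductor-like model of acetonitrile, the barrier is 12.4 kcal/mol; the two lie 0.7 kcal/mol apart, inside the margin; had nothing been added, 2.8 kcal/mol would lie between the two.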